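How much does the barrier of this step depend on the kind of calculation, and what do I allow for on a next step like it?

Let us start with the groups at the reacting atoms, and for that we need the reaction as drawn: `COC(=O)[C:1](C)=[N+:4]=[N-:6].Br[C:9]#[CH:5]>>COC(=O)[C@:1]1(C)[N:4]=[N:6][C:9](Br)=[CH:5]1`. As drawn, from left to right, this step is a 1,3-dipolar cycloaddition of a diazo compound to an alkyne.

Read the left side slowly. In the diazo compound, C1 carries two groups: a methyl group and a methyl ester group, attached through its carbonyl carbon. C1 is double-bonded to N4, and N4 is double-bonded to the terminal nitrogen N6. The formal charges sit on these two nitrogens, plus on N4 and minus on N6. The alkyne is bromoacetylene, a triple bond C5-C9 with a hydrogen on C5 and a bromine on C9.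

Now go through the bonds. Two bonds form: C1-C5 joins the diazo carbon to the hydrogen-bearing end of the alkyne, and N6-C9 joins the terminal nitrogen to the bromine-bearing end. C1-N4 drops to a single bond, and C5-C9 drops from a triple to a double bond. N4-N6 is drawn as a double bond on both sides of the arrow. At the saddle point, the reacting atoms C1, N4, N6, C9 and C5 form a ring of five atoms.

The product has a new five-membered ring and carries no formal charges. C1 now bears four different neighbours: the methyl group, the ester group, N4 and C5. C9 bears the bromine on the new ring double bond, and C5 bears the hydrogen.

The geometries come from B3LYP-D3(BJ)/def2-SVP; the barriers, electronic energies in the gas phase, count from the separated molecules. At B3LYP/def2-SVP this step's barrier is 20.0 kcal/mol, at B3LYP-D3(BJ)/def2-SVP 13.2 kcal/mol: a move by -6.8 kcal/mol. That move has a median of -7.9 kcal/mol in its class (226 steps computed alike) and runs from -9.7 kcal/mol to -6.2 kcal/mol in eight of ten: this step lies inside that span. The barrier at B3LYP/def2-SVP with the class's median added came within 1.8 kcal/mol of the barrier at B3LYP-D3(BJ)/def2-SVP in eight of ten or more of these steps: allow for as much on a next step of the class. This step's own sum, 12.1 kcal/mol, misses its barrier at B3LYP-D3(BJ)/def2-SVP by 1.1 kcal/mol: within the allowance.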